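A: Start with the groups in `CO[C:9]([O:8][CH2:3][C:2](OC(F)(F)F)=[CH2:7])=[CH2:5]>>CO[C:9](=[O:8])[CH2:5][CH2:7][C:2](OC(F)(F)F)=[CH2:3]`. On the left, C9 carries a methoxy group and O8, and a double bond joins it to the methylene carbon C5.

B: What stands on the other side of O8?

A: O8 is bonded to the methylene carbon C3, and C3 is bonded to C2. C2 carries a trifluoromethoxy group, and a double bond joins it to the methylene carbon C7.

B: So the reactant as drawn holds a chain of six atoms, C5, C9, O8, C3, C2 and C7, with a double bond at each end. Which atoms meet?

A: C5 and C7, the two methylene carbons at the ends of that chain. C5-C7 forms.

B: What gives way in return?

A: O8-C3 breaks. O8 stays on C9. On the right, C9 carries the methoxy group and a double bond to O8, so C9 is now the carbon of an ester group. C9-O8 rises to a double bond, and C5-C9 drops to a single bond.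

B: And at the other end of the chain?

A: C3-C2 rises to a double bond, and C2-C7 drops to a single bond. C3 is now a methylene end, and C5 and C7 form a two-carbon link between C9 and C2.

B: Does the trifluoromethoxy group move?

A: It stays on C2, and the methoxy group stays on C9.

B: What does the saddle point of this step look like?

A: At the saddle point the reacting atoms form a ring of six atoms, in a boat shape.

B: How high is this step?

A: No structure was relaxed in a solvent: each number there rests on single points at the gas-phase geometries and is set against the gas phase; energies are electronic, at B3LYP-D3(BJ)/def2-SVP, the barrier counted from the minimum at the reactant end of the path; 0.5 kcal/mol or less counts as about the same. The calculation gives this step a barrier of 21.5 kcal/mol in the gas phase.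

B: The conductor-like model leaves the barrier unchanged to the tenth of a kcal/mol in acetonitrile and leaves it unchanged to the tenth of a kcal/mol in toluene: both count as about the same as in the gas phase.

A: SMD lowers the barrier by 0.2 kcal/mol in acetonitrile and lowers it by 0.4 kcal/mol in toluene: both count as about the same as in the gas phase.

B: Which of the two continuum models is used, the conductor-like one or SMD, moves the barrier by no more than 0.5 kcal/mol for either solvent.

A: By charge is meant the IAO charge.

B: The labelled atoms are C2, C3, C5, C7, C9 and O8 as drawn: C5-C7 forms, O8-C3 breaks, C9-O8 and C3-C2 each rise to a double bond, and C5-C9 and C2-C7 each drop to a single bond.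

A: At the transition state the labelled atoms bear about as much charge, signs aside, as at the reactant end of the path. Take 100 steps computed alike whose labelled atoms bear about as much charge, signs aside, at the transition state: acetonitrile in the conductor-like model lowers the barrier in 51 of them, leaves it about the same in 33 and raises it in 16; this step is among the 33 with about the same barrier; in SMD acetonitrile leaves this step's barrier about the same.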